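`Fc1ccc(-c2ccsc2[CH:1]=[O:6])c(Cl)c1.[RuH:3]<-1<-2<-3<-4<-5<-6([N](S(C)(=O)=O)CC[NH2:4]6)<-[cH]6[cH]1[cH]5[cH]4[cH]3[cH]62`

Next to the metal Ru3 sit the hydrogen H3, the nitrogen N4, a second nitrogen carrying the sulfonyl group, and an aromatic ring. Here is the step we are looking at, for your catalysis file: `Fc1ccc(-c2ccsc2[CH:1]=[O:6])c(Cl)c1.[RuH:3]<-1<-2<-3<-4<-5<-6([N](S(C)(=O)=O)CC[NH2:4]6)<-[cH]6[cH]1[cH]5[cH]4[cH]3[cH]62>>Fc1ccc(-c2ccsc2[CH2:1][OH:6])c(Cl)c1.[Ru:3]1<-2<-3<-4<-5<-6(<-[cH]7[cH]6[cH]5[cH]2[cH]4[cH]73)[NH:4]CC[N]1S(=O)(=O)C`. At the start Ru3 holds benzene and a mesylated ethylenediamine. An arrow shows a ligand atom that lends electrons to the metal, and neighbouring carbons with arrows are held side-on as one unit. The partner is an aldehyde on a thiophene, with C1 on the ring carbon beside sulfur and a chlorofluorophenyl group on the neighbouring ring carbon. In the final form the aldehyde has become an alcohol, and N4 stays on Ru3. What happens here is a transfer of two hydrogens, one from ruthenium and one from nitrogen, to a carbonyl group. In the drawing C1-H3 and O6-H4 form, and Ru3-H3 and N4-H4 break. OrbMol v2 (a neural network potential) gave structures and energies. The two drawn molecules form one complex at the start and at the end.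

The forecaster had the drawing, the kind of step, the method and a note on the starting form, and no number. The forecaster read the start as a saturated metal hydride whose proton H4 on N4 could hydrogen-bond to O6, and it reasoned that the aldehyde already sat near the metal, with part of the attraction banked ahead of the barrier. It expected a concerted, outer-sphere transfer that ran unevenly, with hydride H3 reaching C1 first and H4 following late to O6, once charge had built up on oxygen. It judged C1 unhindered and fairly electrophilic through the attached thiophene, though it noted that this ring also gave back some electron density, and it expected the aryl group against the benzene ligand to add a modest attractive contact. It reasoned that the mesyl group weakened the hydride slightly yet stabilised the emerging amido nitrogen, and that neutral benzene, a weaker donor than a methylated ring, left the hydride a little less eager. Weighing all this, it expected a low barrier, counted from the hydrogen-bonded minimum. It judged that the new carbon-hydrogen and oxygen-hydrogen bonds and a stabilised amido complex, which could still hold the alcohol, outweighed the lost contacts and made the step slightly downhill. At the saddle point it expected the metal-hydrogen bond to be stretched only moderately, with C1-H3 still long.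

Turn now to the calculation. OrbMol v2 approximates ωB97M-V/def2-TZVPD; a small network trained at that level on like steps corrected its electronic energies. Zero-point energy is left out of the electronic energies, while a hydrogen moves in this step. Gas-phase electronic energy is meant, measured from the starting form. The step passes over a 16.1 kcal/mol barrier. The barrier is counted from a single conformer and arrangement of the partners, and a lower one is not ruled out. The step ends 1.5 kcal/mol above its start, and the final form faces a return barrier of 14.6 kcal/mol. Set these energies beside the forecast. On the barrier the forecaster named 8.0 kcal/mol, which is 8.1 kcal/mol too low. For end minus start the guess was -3.0 kcal/mol, 4.5 kcal/mol too low.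

Take the hydride next. C1-H3 is 1.21 Å at the top of the barrier, and at the top of the barrier Ru3-H3 is 1.95 Å. The guess for C1-H3 in the transition structure, 1.55 Å, lay 0.34 Å too long, and for Ru3-H3 at the saddle the guess was 1.72 Å, 0.23 Å too short. Then follow the proton. N4-H4 measures 1.19 Å at the top of the barrier, and O6-H4 reads 1.31 Å at the top of the barrier. At the saddle point the hydride lies nearer to carbon than to the metal but still bridges both, and the proton is on the move. The frame around these atoms completes the picture. O6-C1 is 1.32 Å at the top of the barrier, and Ru3-N4 comes to 2.08 Å at the top of the barrier. The angle Ru3-H3-C1 measures 144° at the top of the barrier, and the angle N4-H4-O6 measures 167° at the top of the barrier. In the arrangement computed, the aromatic ring on C1 faces the ring ligand of Ru3. Keep the limits of this note in mind as you read it. No bond lengths are given for the start and the end, as too few were checked. The path runs through to the alcohol, and it is less sure that no ion pair, with the hydride alone moved, lies on the way behind a saddle point of its own.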